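`Clc1cc[n:3]cc1.C[N+:8](C)(C)[CH3:6]`

Note to self: read the drawing before anything else. One partner is a six-membered ring of five carbons and one nitrogen, with one chlorine on a carbon. That nitrogen is N3: two ring carbons stand beside it, it carries no substituent, and the chlorine is on the ring carbon opposite it. In the other partner, C6 is one of four methyl carbons on N8, and N8 bears the formal positive charge. Written out with labels, the step is `Clc1cc[n:3]cc1.C[N+:8](C)(C)[CH3:6]>>Clc1cc[n+:3]([CH3:6])cc1.C[N:8](C)C`.

The step drawn here, read from left to right, is a bimolecular transfer of an alkyl group from an onium salt to an azine.

Compare the two sides of the arrow. On the right, N3 bears C6 and the formal positive charge, while N8 is neutral and keeps three methyl groups. Two bonds change: N3-C6 forms and C6-N8 breaks. Every other bond is drawn the same on both sides. So the path to follow runs through three atoms: N3, C6 and N8.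

Energies come next, and one convention covers them: barriers are counted from the complex of the two partners; unless something else is named they are given in electronic energy, in a conductor-like polarizable continuum model of acetonitrile, at B3LYP-D3(BJ)/ma-def2-SVP (with p functions on hydrogen); the geometries were optimised in that medium too. Charges are IAO charges and bond orders are Wiberg bond orders in the IAO basis. The path runs in one stage. For each point I want the two lengths and the two bond orders, N3-C6 and C6-N8, with the energy beside them.

Take the two distances from C6, to N3 and to N8, near the start of the stretch. 4% into the stretch of the path in which the bonds change, the electronic energy at B3LYP-D3(BJ)/ma-def2-SVP (with p functions on hydrogen) in a conductor-like polarizable continuum model of acetonitrile stands at 9.3 kcal/mol above the complex of the two partners; N3-C6 is 2.39 Å long (bond order 0.06), C6-N8 is 1.56 Å long (0.87).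

Now the top of the climb, with the same three atoms in view. Where does the transition state lie? The transition state lies at 55% of the stretch of the path in which the bonds change. How far have the two bonds changed there, by bond order? The two forming and breaking bonds have made 54% of their change in bond order at the transition state, on average: by that measure (under 40% early, over 60% late) it is central; where it lies on the way, in per cent of the stretch, is another measure. How high is that point? The climb comes out as a 30.2 kcal/mol barrier in electronic energy above the complex of the two partners at B3LYP-D3(BJ)/ma-def2-SVP (with p functions on hydrogen) in a conductor-like polarizable continuum model of acetonitrile. Beside it stands a 34.6 kcal/mol barrier in electronic energy above the complex of the two partners at ωB97M-V/def2-TZVP//B3LYP-D3(BJ)/ma-def2-SVP (with p functions on hydrogen) in a conductor-like polarizable continuum model of acetonitrile.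

Back to C6 and its two bonds, N3-C6 and C6-N8. 99% into the stretch of the path in which the bonds change, the electronic energy at B3LYP-D3(BJ)/ma-def2-SVP (with p functions on hydrogen) in a conductor-like polarizable continuum model of acetonitrile stands at 14.6 kcal/mol above the complex of the two partners; N3-C6 is 1.54 Å long (bond order 0.88), C6-N8 is 2.49 Å long (0.05). At 99% of that stretch the path is not yet at its end: the energy there lies 5.4 kcal/mol above the minimum at the product end of the path. Counted over the step, the calculation finds a reaction energy of 9.2 kcal/mol in electronic energy between the minima at the two ends of the path at B3LYP-D3(BJ)/ma-def2-SVP (with p functions on hydrogen) in a conductor-like polarizable continuum model of acetonitrile.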